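On seeing `C/C(=C\N)C(N)=O` and `CC(=C=O)C(N)N`, the forecaster thought of a shift of the amide nitrogen across a chain of three carbon atoms. The labelled reaction is `C/[C:4]([C:2](=[O:6])[NH2:7])=[CH:3]\N>>C[C:4](=[C:2]=[O:6])[CH:3](N)[NH2:7]`. In the reactant N7 is bonded to the carbonyl carbon C2, C2 is bonded to C4, and C4 carries a methyl group and a double bond to C3, which bears an amino group of its own. In the product N7 stands on C3 beside that amino group. C3-N7 forms and N7-C2 breaks. As drawn, C3-C4 drops to a single bond and C4-C2 rises to a double bond. The atoms N7, C2, C4 and C3 make up a ring of four atoms at the transition state.

The forecaster reasoned that a nitrogen bridging two carbon atoms at once in such a ring would overlap poorly with both. It reasoned further that the conjugation of the carbon-carbon double bond with the amide carbonyl would be given up on the way. The two substituents were expected to offer some help only: the amino group on C3 should make that carbon a sensible target for N7, and the methyl group on C4 should steady the terminal carbon of the emerging cumulated unit. On the barrier the forecaster judged that a costly four-centre migration of a heteroatom was the right model. The forecaster also held that the product would be the less stable side. From this the forecaster inferred that the transition state should look like the product. The breaking bond was expected to be stretched a good way, and the forming bond was expected to be the tighter of the two.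

The geometry of the saddle point comes next. The calculation gives lengths of 1.92 Å for C3-N7 and 1.55 Å for N7-C2 at the transition state, to be set against N7-C2 measuring 1.39 Å at the reactant end of the path and C3-N7 measuring 1.46 Å at the product end of the path. The saddle point has a single imaginary frequency of 343i cm-1, and in this mode C3-N7 makes up 92% of the stretching of the two forming and breaking bonds in the imaginary mode.

How the electrons have moved is the next question; charges are IAO charges and bond orders are Wiberg bond orders in the IAO basis, at B3LYP-D3(BJ)/def2-SVP. The calculation gives a C3-N7 bond order of 0.50 at the transition state and an N7-C2 bond order of 0.80. Within the carbon chain and the carbonyl group it gives a C3-C4 bond order of 1.09, a C4-C2 bond order of 1.39 and a C2-O6 bond order of 1.65. As a gauge of progress, the two forming and breaking bonds have made 40% of their change in bond order on average. The calculation also finds that along the path the bonds change in one stage. On the migrating nitrogen it gives a charge of -0.51 e on N7 at the reactant end of the path and a charge of -0.44 e on N7 at the transition state. The carbon that receives it carries a charge of -0.01 e on C3 at the reactant end of the path and a charge of 0.14 e on C3 at the transition state.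

The energies remain, and here energies are given in electronic energy at ωB97M-V/def2-TZVP//B3LYP-D3(BJ)/def2-SVP in the gas phase, unless something else is named, and a barrier is counted from the minimum at the reactant end of the path. For the climb to the four-membered ring the calculation gives a barrier of 49.0 kcal/mol in electronic energy above the minimum at the reactant end of the path at ωB97M-V/def2-TZVP//B3LYP-D3(BJ)/def2-SVP in the gas phase. For the whole step it gives a reaction energy of 27.8 kcal/mol in electronic energy between the minima at the two ends of the path at ωB97M-V/def2-TZVP//B3LYP-D3(BJ)/def2-SVP in the gas phase.

The verdicts can now be taken item by item. On the height of the saddle point, the blind forecast of 52.0 kcal/mol for the barrier in electronic energy above the minimum at the reactant end of the path at ωB97M-V/def2-TZVP//B3LYP-D3(BJ)/def2-SVP in the gas phase came out 3.0 kcal/mol too high. On the new bond to the migrating nitrogen, the blind forecast of 1.85 Å for C3-N7 at the transition state came out 0.07 Å too short, which counts as a hit. On the bond that the nitrogen leaves, the forecast of 1.92 Å for N7-C2 came out 0.37 Å too long. On the place of the saddle point along the path, the blind forecast that the transition state would be late does not hold: this is a central transition state.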